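B: Where between reactant and product does the saddle point of this step lie?

A: Start from the drawing: `COC(=O)C[C:9](=[CH2:8])[CH2:1][B-:4](F)(F)[N+:5](C)=[CH2:7]>>COC(=O)C[C:9]([CH2:8][CH2:7][N:5](C)[B:4](F)F)=[CH2:1]`.

A: As drawn, from left to right, this step is a transfer of the allyl group from boron to the imine carbon within the adduct of an allylborane with an imine, over a ring of six, giving an aminoborane.

B: Which bonds have to change?

A: C8-C7 forms and C1-B4 breaks. C8-C9 drops to a single bond, C9-C1 rises to a double bond, and N5-C7 drops to a single bond.

B: What sits on those atoms?

A: C9 is bonded to C1 and C8, and it also bears a methylene carrying the ester group. B4 carries two fluorines and a formal minus charge. N5 carries a methyl group and a formal plus charge. C7 is a methylene end.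

B: And the atoms that react?

A: C8, C9, C1, B4, N5 and C7 form a ring of six atoms, in a chair.

B: How long are the two key bonds at the saddle point?

A: The optimised structure has lengths of 2.07 Å for C8-C7 and 1.79 Å for C1-B4 at the transition state. Beside these stand C1-B4 at 1.64 Å at the reactant end of the path and C8-C7 at 1.55 Å at the product end of the path. Bond orders are Wiberg bond orders in the IAO basis and charges are IAO charges, at B3LYP-D3(BJ)/def2-SVP.

B: Then how far has each bond come, and which one has come further?

A: C8-C7 stands at 45% of its change in bond order at the transition state, and C1-B4 stands at 28% of its change in bond order. In short, C8-C7 is further along than C1-B4 at the transition state.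

B: What does the motion across the saddle look like?

A: The calculation finds a single imaginary frequency of 396i cm-1. In that mode, C8-C7 makes up 82% of the stretching of the two forming and breaking bonds in the imaginary mode.

B: What about the boron-nitrogen link, drawn single on both sides?

A: At the saddle point we have B4-N5 with a bond order of 0.86 at the transition state, next to N5-C7 with a bond order of 1.40.

B: What happens to the charges on the two carbons that join?

A: C7 has -0.05 e on C7 at the reactant end of the path and -0.09 e on C7 at the transition state. C8 has -0.33 e on C8 at the reactant end of the path and -0.31 e on C8 at the transition state.

B: Back to my question: where does all this place the saddle point?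

A: On average the two forming and breaking bonds stand at 37% of their change in bond order. This is an early transition state, and along the path the bonds change in one stage.

B: How high is the climb?

A: The setting, unless another is named: free energy (low modes after Grimme, 1 M), B3LYP-D3(BJ)/def2-TZVP//B3LYP-D3(BJ)/def2-SVP, the gas phase, with a barrier measured from the reactant at its lowest located minimum. The calculation arrives at a 9.0 kcal/mol barrier in free energy (low modes after Grimme, 1 M) above the reactant at its lowest located minimum at B3LYP-D3(BJ)/def2-TZVP//B3LYP-D3(BJ)/def2-SVP in the gas phase.

B: And with another functional?

A: That calculation yields a 10.2 kcal/mol barrier in free energy (low modes after Grimme, 1 M) above the reactant at its lowest located minimum at M06-2X/def2-TZVP//B3LYP-D3(BJ)/def2-SVP in the gas phase.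

B: What does a continuum medium do to the climb?

A: At B3LYP-D3(BJ)/def2-SVP, in electronic energy, the SMD (solvation model based on density) continuum model of acetonitrile in place of the gas phase raises the barrier, counted from the reactant at its lowest located minimum, by 1.2 kcal/mol.

B: Where does the step end?

A: The step closes with a -18.8 kcal/mol reaction energy in free energy (low modes after Grimme, 1 M) between the reactant and the product, each at its lowest located minimum at B3LYP-D3(BJ)/def2-TZVP//B3LYP-D3(BJ)/def2-SVP in the gas phase.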